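How high is the barrier of this step, and what does its transition state look like?

Begin where the forecaster began: it had the structures, the bonds that change, the level and the medium in front of it, and it saw no number from the calculation. The step it saw is `COC(=O)[C@@:4](C1CC1)([C:9](=[O:2])[O-:6])[N+:5](=O)[O-]>>COC(=O)[C:4](C1CC1)=[N+:5]([O-])[O-].[C:9](=[O:2])=[O:6]`. As drawn, from left to right, this step is a loss of carbon dioxide from a nitroacetate anion. Read the left side atom by atom. C4 carries four groups: the ester group, the cyclopropyl ring, the nitro group through N5, and the carboxylate group through C9. The carboxylate group has its formal negative charge on O6. On the right side, C9 stands apart from C4 in carbon dioxide, bonded to O2 and O6. Both oxygens on N5 are now drawn with a negative charge, and C4 is doubly bonded to N5. Reading across the arrow, C9-C4 breaks, O6-C9 rises to a double bond, C4-N5 rises to a double bond and the double bond from N5 to oxygen drops to a single bond.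

From these drawings the forecaster built its case. The forecaster reasoned that the electron pair of the breaking bond would stay on C4 and drain into the nitro group. It argued that the departing fragment would be a very good one. It also reasoned that the charge left behind would be strongly delocalized. The forecaster concluded that both features should keep the cost of the step down. It expected the medium to work the other way, since the localized charge of the carboxylate group should be better solvated than the spread-out charge of the other side. That effect should raise the barrier somewhat, and the forecaster weighed the two against each other to reach its figure.

The forecaster next turned to the transition state. It reasoned that the departing fragment would have to approach linearity. It also reasoned, mistakenly, that the nitro group would have to begin flattening before charge could flow (that group is already planar, and it is C4 that flattens). The C9-C4 bond should therefore be well stretched at the saddle point. The forecaster judged that the product side should hold well-stabilized fragments. Taking this with its barrier, it expected a transition state lying roughly midway between the two ends of the path.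

Now we can turn to the calculation. The setting, unless another is named: electronic energy, ωB97M-V/def2-TZVP//B3LYP-D3(BJ)/ma-def2-SVP (with p functions on hydrogen), a conductor-like polarizable continuum model of water, with a barrier measured from the reactant at its lowest located minimum; the geometries were optimised in that medium too. For the overall step the calculation gives a 5.5 kcal/mol reaction energy at ωB97M-V/def2-TZVP//B3LYP-D3(BJ)/ma-def2-SVP (with p functions on hydrogen) in a conductor-like polarizable continuum model of water, in electronic energy, between the separate, relaxed molecules of the two sides. The medium enters the count as well. Going from the gas phase to a conductor-like polarizable continuum model of water at B3LYP-D3(BJ)/ma-def2-SVP (with p functions on hydrogen), both on the geometries optimised in a conductor-like polarizable continuum model of water, in electronic energy, raises the barrier, counted from the reactant at its lowest located minimum, by 8.7 kcal/mol. With another continuum, going from the gas phase to a conductor-like polarizable continuum model of dichloromethane at B3LYP-D3(BJ)/ma-def2-SVP (with p functions on hydrogen), both on the geometries optimised in a conductor-like polarizable continuum model of water, in electronic energy, raises the barrier, counted from the reactant at its lowest located minimum, by 7.6 kcal/mol. And with a third, going from the gas phase to a conductor-like polarizable continuum model of acetonitrile at B3LYP-D3(BJ)/ma-def2-SVP (with p functions on hydrogen), both on the geometries optimised in a conductor-like polarizable continuum model of water, in electronic energy, raises the barrier, counted from the reactant at its lowest located minimum, by 8.5 kcal/mol.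

How high, then, is the barrier itself? With the saddle point and the minima on both sides kept as optimised at B3LYP-D3(BJ)/ma-def2-SVP (with p functions on hydrogen), the barrier in electronic energy above the reactant at its lowest located minimum in a conductor-like polarizable continuum model of water comes to 9.7 kcal/mol at B3LYP-D3(BJ)/ma-def2-SVP (with p functions on hydrogen), 7.7 kcal/mol at B3LYP-D3(BJ)/def2-TZVP, 10.4 kcal/mol at PBE0-D3(BJ)/def2-TZVP, 12.3 kcal/mol at ωB97X-D/def2-TZVP and 13.6 kcal/mol at ωB97M-V/def2-TZVP. The blind forecast of 22.0 kcal/mol for the barrier in electronic energy above the reactant at its lowest located minimum at ωB97M-V/def2-TZVP//B3LYP-D3(BJ)/ma-def2-SVP (with p functions on hydrogen) in a conductor-like polarizable continuum model of water lies 8.4 kcal/mol over the calculated value.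

Now look at the breaking bond. The path takes it from a C9-C4 distance of 1.61 Å at the reactant end of the path to a C9-C4 distance of 2.19 Å at the transition state. The forecast of 2.12 Å for C9-C4 is 0.07 Å shorter than the calculated value and counts as a hit.

What about the other bonds at that point? By bond order is meant the Wiberg bond order in the IAO basis, by charge the IAO charge, at B3LYP-D3(BJ)/ma-def2-SVP (with p functions on hydrogen). Along the path the bonds change in one stage. The saddle point carries a C9-C4 bond order of 0.28 at the transition state, next to a C4-N5 bond order of 1.14. Around C9 the computed structure has an O6-C9 bond order of 1.76, along with a C9-O2 bond order of 1.77. For the charges, C9 goes from a charge of 0.53 e on C9 at the reactant end of the path to a charge of 0.61 e on C9 at the transition state, and C4 goes from a charge of -0.03 e on C4 at the reactant end of the path to a charge of -0.13 e on C4 at the transition state. C9-C4 has made 66% of its change in bond order. As for where the saddle point sits on the path, the blind forecast that the transition state would be central does not hold: the saddle point is late.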